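Student: How does this sulfinate end up as a sulfone, and in what order do its bonds change?

Tutor: Let us start at the reactant end of the path, with every bond as drawn: `C[S@@:4](=O)[O:2][CH2:5][C:8](c1ccc(F)cc1)=[CH2:7]>>C[S@:4](=O)([CH2:7][C:8](c1ccc(F)cc1)=[CH2:5])=[O:2]`. The step drawn here, read from left to right, is a [2,3] rearrangement of an allyl sulfinate to an allyl sulfone.

Read the left side atom by atom. S4 carries a methyl group, a terminal oxygen and O2, and O2 links the sulfur to the methylene carbon C5. C5 is bonded to C8, which bears the fluorophenyl ring and has a double bond to the methylene end C7. Now read the right side. S4 still carries the methyl group and the terminal oxygen, O2 has become a second terminal oxygen on S4, and the sulfur holds C7 as well. C7 is singly bonded to C8, and C8 has its double bond to C5. So the new bond is C7-S4, and C5-O2 breaks. In the same step C8-C5 rises to a double bond, C7-C8 drops to a single bond, and O2-S4 rises to a double bond. The fluorophenyl ring stays on C8 and the methyl group stays on S4. At the transition state the reacting atoms S4, O2, C5, C8 and C7 form a ring of five atoms.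

Two conventions come next, for the walk along the path. What follows is electronic energy at B3LYP-D3(BJ)/def2-SVP in the gas phase wherever nothing else is named, with each barrier counted from the minimum at the reactant end of the path. Bond orders are Wiberg bond orders in the IAO basis.

Now watch the bonds C7-S4 and C5-O2. At 25% of the stretch of the path in which the bonds change the electronic energy at B3LYP-D3(BJ)/def2-SVP in the gas phase is 34.2 kcal/mol above the minimum at the reactant end of the path, with C7-S4 at 2.58 Å (bond order 0.14), C5-O2 at 1.87 Å (0.58).

Where on the way does the transition state lie? The transition state lies at 37% of the stretch of the path in which the bonds change.

How high does it stand? The calculation gives a 36.4 kcal/mol barrier in electronic energy above the minimum at the reactant end of the path at B3LYP-D3(BJ)/def2-SVP in the gas phase. Beside it stands a 36.8 kcal/mol barrier in electronic energy above the minimum at the reactant end of the path at ωB97M-V/def2-TZVP//B3LYP-D3(BJ)/def2-SVP in the gas phase.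

How far have the bond changes come there? Judged by how far the bond changes have come at the transition state, 46% on average (under 40% early, over 60% late), the transition state is central; the per cent of the stretch says where it lies on the way, which is another measure.

Which of the two, C5-O2 or C7-S4, has come further at that saddle point? C5-O2 is further along than C7-S4 at the transition state.

And do the two bonds change together or one after the other? Along the path C5-O2 changes before C7-S4.

At what point does each of them reach half of its change? C5-O2 reaches half of its change at 30% of the stretch of the path in which the bonds change, and C7-S4 reaches half of its change at 54% of that stretch.

The path has a single stage.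

Now look again at C7-S4 and C5-O2. At 75% of the stretch of the path in which the bonds change the electronic energy at B3LYP-D3(BJ)/def2-SVP in the gas phase is 25.5 kcal/mol above the minimum at the reactant end of the path, with C7-S4 at 2.18 Å (bond order 0.53), C5-O2 at 2.45 Å (0.08).

The point at 75% of that stretch is not the path's end: its energy stands 21.6 kcal/mol above the minimum at the product end of the path. The path closes with a reaction energy in electronic energy between the minima at the two ends of the path at B3LYP-D3(BJ)/def2-SVP in the gas phase that comes to 3.9 kcal/mol. The def2-SVP basis is too small for the bonds of oxidised sulfur. On the same geometries the more reliable ωB97M-V/def2-TZVP gives this step a reaction energy of -10.8 kcal/mol. In electronic energy the step is therefore downhill, not uphill.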